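What sits on the reacting atoms comes first, in this drawing: `C1CC[CH:7]=[N+:8]([O-:2])C1.FC(F)(F)[N:5]=[CH2:6]>>FC(F)(F)[N:5]1[C@@H:7]2CCCC[N:8]2[O:2][CH2:6]1`. Partner A is `[O-:2][N+:8]1=[CH:7]CCCC1`, which bears O2, C7 and N8, and partner B is `[CH2:6]=[N:5]C(F)(F)F`, which bears N5 and C6. In partner A, O2 sits on N8 and carries the negative formal charge, N8 carries the positive one, and C7, double-bonded to N8, holds one hydrogen and a ring carbon. That ring is six-membered as drawn. In partner B, the trifluoromethyl group stands on N5, and C6 is a methylene end. As drawn, from left to right, this step is a 1,3-dipolar cycloaddition of a nitrone to an imine.

Reading across the arrow, C7-N5 forms and O2-C6 forms, closing a new ring through N5, C7, N8, O2 and C6. C7-N8 drops to a single bond, and N5-C6 drops to a single bond. The formal charges on O2 and N8 are gone in the product. So the open questions: how long are the two new contacts at the saddle point, which one has come further, which partner hands over charge, and what does it cost to bend each partner into shape?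

This transition state is exo, and it has lengths of 2.29 Å for C7-N5 and 1.76 Å for O2-C6 at the transition state. Compare a C7-N5 distance of 1.50 Å at the product end of the path and an O2-C6 distance of 1.42 Å. By bond order is meant the Wiberg bond order in the IAO basis, by charge the IAO charge, at B3LYP-D3(BJ)/def2-SVP. At the transition state, O2-C6 is further along than C7-N5, because the bond order of O2-C6 at the transition state, 0.57, is larger than that of C7-N5, 0.25. C7-N5 has covered 26% of the way to its product bond order at the transition state, and O2-C6 has covered 55% of the way to its product bond order. The two old double bonds stand at a C7-N8 bond order of 1.47 and an N5-C6 bond order of 1.36. Where does that place the saddle point between the two ends? The two forming bonds have made 41% of their change in bond order on average, and this is a central transition state. The path has a single stage.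

Which way does the charge run? Partner A has given up 0.26 e of charge at the transition state, and partner B has taken up 0.26 e of charge at the transition state.

Energies now: the level is ωB97M-V/def2-TZVP//B3LYP-D3(BJ)/def2-SVP in the gas phase, the energies are given in electronic energy and a barrier is counted from the separated molecules, unless something else is named. What does the bending cost each partner? The electronic distortion energy of partner B at B3LYP-D3(BJ)/def2-SVP in the gas phase, 17.3 kcal/mol, is larger than that of partner A, 12.2 kcal/mol. Set against that cost stands an electronic interaction energy of -35.7 kcal/mol between the two distorted partners at the transition state at B3LYP-D3(BJ)/def2-SVP in the gas phase.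

How high is the barrier, then? The calculation gives a -3.7 kcal/mol barrier at ωB97M-V/def2-TZVP//B3LYP-D3(BJ)/def2-SVP in the gas phase, in electronic energy, above the separated molecules. Beside it stands a 7.3 kcal/mol barrier at ωB97M-V/def2-TZVP//B3LYP-D3(BJ)/def2-SVP in the gas phase, in electronic energy, above the complex of the two partners. The separated molecules first bind to a complex that lies 11.0 kcal/mol below them; the saddle point lies above that complex and below the separated molecules: hence the minus sign. Where does the step end? It closes with a reaction energy of -32.9 kcal/mol at ωB97M-V/def2-TZVP//B3LYP-D3(BJ)/def2-SVP in the gas phase, in electronic energy, between the separate, relaxed molecules of the two sides.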